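Start with the sulfur. In `CC[S@:4](=O)CC#N` the atom S4 carries an ethyl group, a methylene that bears the cyano group, and one oxygen. In the peracid `C[C:5](=[O:2])[O:8][OH:1]` the atom C5 carries a methyl group, the carbonyl oxygen O2 and the oxygen O8. O8 is bonded to O1, and O1 holds H1. H1, O1, O8, C5 and O2 make up one chain of atoms, with H1 at one end and O2 at the other.

Here is the step as drawn: `CC[S@:4](=O)CC#N.C[C:5](=[O:2])[O:8][OH:1]>>CC[S@:4](=O)(CC#N)=[O:1].C[C:5]([OH:2])=[O:8]`. The step drawn here, read from left to right, is an oxidation of a sulfoxide to a sulfone by a peracid. The barrier is computed for the neutral sulfoxide and the neutral peracid in the gas phase, so it gives no rate, and this step alone does not show how a sulfoxide compares with its sulfide.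

The drawing shows what has to happen. Two bonds form, S4-O1 and H1-O2, and two break, O1-H1 and O1-O8. On the acid side C5-O2 drops to a single bond, and O8-C5 rises to a double bond. O1 passes to the sulfur, H1 passes to O2, and the two products are `CCS(=O)(=O)CC#N` and `CC(=O)O`.

The rest has to come from the calculation. Unless something else is named, an energy here is an electronic energy at B3LYP-D3(BJ)/def2-SVP in the gas phase, and a barrier is counted from the complex of the two partners. Bond orders are Wiberg bond orders in the IAO basis.

Where does the transition state lie? The transition state is reached at 46% of the stretch of the path in which the bonds change. The bonds to look at there are O1-O8, which has to break, and S4-O1, which has to form. 46% of the way along the stretch of the path in which the bonds change the electronic energy at B3LYP-D3(BJ)/def2-SVP in the gas phase lies 14.9 kcal/mol above the complex of the two partners; S4-O1 measures 2.07 Å (bond order 0.37), H1-O2 measures 1.60 Å (0.17), O1-H1 measures 1.02 Å (0.69), O1-O8 measures 1.83 Å (0.49). How far have the forming and breaking bonds come at that point? At the transition state the four forming and breaking bonds stand, on average, at 27% of their change in bond order; under 40% counts as early and over 60% as late, so it is early; the per cent of the stretch measures something else, the place on the way. Which has come further there, O1-O8 or S4-O1? At the transition state, O1-O8 is further along than S4-O1.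

The height of this transition state is the number I look for: the climb comes out as a 14.9 kcal/mol barrier above the complex of the two partners, in electronic energy at B3LYP-D3(BJ)/def2-SVP in the gas phase. Next to it stands a 23.7 kcal/mol barrier above the complex of the two partners, in electronic energy at ωB97M-V/def2-TZVP//B3LYP-D3(BJ)/def2-SVP in the gas phase.

Do the bonds change together or one after the other? Along the path O1-O8 changes before S4-O1. Likewise, along the path O1-O8 changes before O1-H1. For H1, along the path H1-O2 and O1-H1 change together. Along the path the bonds change in one stage.

Next, look at H1 and its two bonds, O1-H1 and H1-O2, and at S4-O1 once more. 96% of the way along the stretch of the path in which the bonds change the electronic energy at B3LYP-D3(BJ)/def2-SVP in the gas phase lies 22.6 kcal/mol below the complex of the two partners; S4-O1 measures 1.67 Å (bond order 0.97), H1-O2 measures 1.01 Å (0.69), O1-H1 measures 1.58 Å (0.17), O1-O8 measures 2.25 Å (0.04). The path goes on beyond the point at 96% of that stretch: the energy there is still 41.6 kcal/mol above the minimum at the product end of the path. For the step as a whole the calculation has a reaction energy between the minima at the two ends of the path, in electronic energy at B3LYP-D3(BJ)/def2-SVP in the gas phase that comes to -64.2 kcal/mol. Oxidised sulfur needs a larger basis than def2-SVP. This step's reaction energy is better taken from ωB97M-V/def2-TZVP, which on the same geometries gives -77.7 kcal/mol.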